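`FC(F)(F)[C:1]1=[N:6][C@@H:5](c2ccc(Cl)cc2)[CH2:2]1>>FC(F)(F)[C:1](/[N:6]=[CH:5]/c1ccc(Cl)cc1)=[CH2:2]`

`CCC(=O)[C@H:5]1[CH2:2][C:1](C(F)(F)F)=[N:6]1>>CCC(=O)/[CH:5]=[N:6]/[C:1](C(F)(F)F)=[CH2:2]`

Taken from left to right as drawn, the one reaction is a four-electron ring opening of a 1-azetine and so is the other.

Both reactions start from a four-membered ring of C1, N6, C5 and C2, with a trifluoromethyl group on C1, a single hydrogen on C5 and C2 as a methylene carbon. On the left-hand side of each reaction, the ring holds a double bond between C1 and N6, and its other three bonds are single. On the right-hand side of each stands an open chain running C2, C1, N6, C5, and these four atoms no longer form a ring. The bond changes are the same for both members. C2-C5 breaks, so the ring is gone. C2-C1 rises to a double bond, which makes C2 a methylene end on C1. N6-C5 rises to a double bond. C1-N6 drops to a single bond.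

The one group that is changed is the group on C5. In the 4-chlorophenyl member, it is a benzene ring bound to C5 through one ring carbon, with chlorine on the ring carbon opposite. In the propanoyl member, it is a three-carbon chain bound to C5 through its carbonyl carbon. On each side of both reactions, the group stands directly on C5, an atom whose bonds change: on the left a ring atom, on the right the chain end double-bonded to N6. The chlorine of the one group and the carbonyl oxygen of the other lie further off.

Either member's reaction energy is a difference between the reactant and the product, each at its lowest located minimum: right-hand side less left-hand side; which member has the lower, that is the more negative, reaction energy is said only for differences above 1.0 kcal/mol; the same structures, optimised at B3LYP-D3(BJ)/def2-SVP, are used for both kinds of energy, and the harmonic frequencies come from that level; the level B3LYP-D3(BJ)/def2-SVP and the gas phase are common to the four reaction energies; a molecule's zero-point-corrected energy takes in, beside the electronic energy, the energy that its harmonic vibrations keep at absolute zero.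

Taken in electronic energy, the reaction energy is -15.3 kcal/mol in the 4-chlorophenyl member's case and -10.0 kcal/mol in the propanoyl member's; the 4-chlorophenyl member's reaction energy is the lower of the two, by 5.3 kcal/mol.

The 4-chlorophenyl member's reaction energy in the zero-point-corrected energy amounts to -15.8 kcal/mol, the propanoyl member's to -10.7 kcal/mol: the 4-chlorophenyl member is lower in reaction energy by 5.1 kcal/mol.

On paper, the propanoyl member's reaction forwards and the 4-chlorophenyl member's backwards add up to an exchange, whose energy is the propanoyl member's reaction energy less the 4-chlorophenyl member's.

The 4-chlorophenyl member's reaction energy shifts by -0.5 kcal/mol between electronic energy and the zero-point-corrected energy; the propanoyl member's shifts by -0.7 kcal/mol; with its sign, the difference is +5.3 kcal/mol before and +5.1 kcal/mol after the change, 0.2 kcal/mol apart.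

The count for this class covers 313 pairs built from 264 reactions: the median sizes are 0.9 kcal/mol for the shift of a reaction energy and 0.2 kcal/mol for the change of a difference; in eight pairs out of ten the change stays at 0.3 kcal/mol or less; 232 pairs can be ranked in electronic energy, and in the zero-point-corrected energy the ranking is unchanged in 228, reversed in none and lost, as too close, in 4; this pair is part of that count.

On a further pair from this class, take the difference as it stands in electronic energy and use that value in the zero-point-corrected energy: eight pairs out of ten stay within 0.3 kcal/mol; the lower member stays the lower in 228 of 232 pairs that can be ranked; for a single reaction energy the median shift is 0.9 kcal/mol, two times the difference's 0.2 kcal/mol or more; the accuracy of the harmonic treatment is not what these counts test.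

This pair: a change of 0.2 kcal/mol in the difference, within the 0.3 kcal/mol that covers eight pairs in ten; and the 4-chlorophenyl member keeps the lower reaction energy from electronic energy to the zero-point-corrected energy.

How often such an estimate holds was counted on some computed cases of the class; for further cases it may hold less often.

The electronic reaction energies are better taken from ωB97M-V/def2-TZVP, which on the same geometries gives -8.2 kcal/mol for the 4-chlorophenyl member and -4.0 kcal/mol for the propanoyl member.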